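How far along its path does the saddle point of this step lie, and where does that place the step among its class?

On the reacting atoms as drawn in `Fc1c(F)c(F)c(/[CH:3]=[CH:8]/[CH:6]=[CH:7]\[CH:5]=[CH2:4])c(F)c1F>>Fc1c(F)c(F)c([C@H:3]2[CH2:4][CH:5]=[CH:7][CH:6]=[CH:8]2)c(F)c1F`, the one group beyond hydrogen is a pentafluorophenyl group, and it sits on C3, which also carries one hydrogen. The other end of the chain, C4, is a methylene end with two hydrogens. Between these two ends lie C8, C6, C7 and C5, in that sequence, each with one hydrogen and no other group. The five fluorine atoms stand on the aryl ring at its two ortho, two meta and para positions, so every ring position other than the one joined to C3 carries fluorine.

The reactant is an open chain of six carbons. C8-C3, C7-C6 and C4-C5 are its three double bonds, and C6-C8 and C5-C7 are the two single bonds between them. C8-C3 is drawn trans, with the pentafluorophenyl group and C6 on opposite sides. C7-C6 is drawn cis, with C8 and C5 on the same side. The product holds a six-membered carbon ring with two double bonds. The pentafluorophenyl group sits on a ring carbon with four different neighbours, and the structure is drawn with one configuration at that carbon.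

As drawn, from left to right, this step is a 6 pi electrocyclic ring closure.

The chain closes between its two ends: C4-C3 forms, a new bond between the methylene end and the carbon that bears the pentafluorophenyl group. No bond breaks. The other five bonds of the chain change in order alone, in the same step. C8-C3 drops to a single bond, C7-C6 drops to a single bond, and C4-C5 drops to a single bond. C6-C8 rises to a double bond, and C5-C7 rises to a double bond. In the product, C3 and C4 are the two saturated ring carbons, and C4 is still a methylene group. All six chain carbons are ring atoms of the product, and the bonds of the pentafluorophenyl group stay as drawn.

A bond's progress is the share made of its change in Wiberg bond order from end to end of the path; the energies, electronic, in the gas phase, at B3LYP-D3(BJ)/def2-SVP, count from the minimum at the reactant end of the path. The barrier comes to 19.0 kcal/mol, the reaction energy to -19.9 kcal/mol. The saddle point in numbers: C4-C3 2.27 Å (bond order 0.40). The forming bond has come 40% of its way at the saddle point; the 174 steps of its class computed alike show a median of 40%, eight of ten between 37% and 41%: this step lies at that median. Cut in two at their median reaction energy, -22.7 kcal/mol, these steps part so: the more downhill half has its saddle points at a median of 41%, the other half at 39%: 2 points apart, the more downhill half the further along, but step by step the tie is weak (a correlation of -0.45 between reaction energy and progress; short of -0.50): in this class the two halves do not part clearly; this step is of the less downhill half. Three classes, computed alike and ordered by their median reaction energies, each with that median and, behind it, the median of how far the bonds have come at its saddle points: 120 steps of the kind a 1,3-dipolar cycloaddition of an azomethine imine to an alkene: -37.5 kcal/mol, 31%; this step's own class, 174 steps: -22.7 kcal/mol, 40%; 409 steps of the kind a retro-hetero-Diels-Alder loss of carbon dioxide from a 3,6-dihydro-2-pyranone to a diene: -0.4 kcal/mol, 53%. Eight of ten or more of the steps of this step's class keep within 3 points of its median; allow for as much on a next step of the class.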